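`COc1cccc([N:3]2[CH2:9][C:4]2(C#N)C#N)c1>>COc1cccc([N+:3](=[CH2:9])[C-:4](C#N)C#N)c1`

`N#C[C:4]1(C#N)[CH2:9][N:3]1c1ccc(C(F)(F)F)cc1>>N#C[C-:4](C#N)[N+:3](c1ccc(C(F)(F)F)cc1)=[CH2:9]`

The two reactions drawn here belong to one class: read from left to right, each is a ring opening of an aziridine to an azomethine ylide.

The 3-methoxyphenyl member and the 4-(trifluoromethyl)phenyl member share one core: an aziridine, a three-membered ring of one nitrogen and two carbons. In this ring N3 is bonded to both C4 and C9. C4 is a quaternary carbon that carries two cyano groups, and C9 is a methylene carbon with two hydrogens. The third substituent on N3 is a substituted phenyl ring. The change as drawn is the same in both members: C4-C9 breaks and no new bond forms. N3 stays attached to C4 and to C9, and N3-C9 rises to a double bond. The ring thus opens to a chain of three atoms, C9, N3 and C4. Each product is an open-chain azomethine ylide in which C9 is a methylene end, N3 bears a formal positive charge and C4, still holding both cyano groups, bears a formal negative charge. The one group that is changed is the substituted phenyl ring on N3, an atom bonded to both ends of the breaking bond. In the 3-methoxyphenyl member a methoxy group stands meta to the ring carbon bonded to N3; in the 4-(trifluoromethyl)phenyl member a trifluoromethyl group stands para to that carbon.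

Two barriers that lie 1.0 kcal/mol or less apart count as too close to call; no structure is optimised anew for either level: the geometries are those of B3LYP-D3(BJ)/def2-SVP; for either member a barrier is the height above the reactant at its lowest located minimum; every barrier below is an electronic energy in the gas phase. The 3-methoxyphenyl member comes to a barrier of 24.0 kcal/mol at B3LYP-D3(BJ)/def2-SVP, the 4-(trifluoromethyl)phenyl member to one of 25.0 kcal/mol: 1.0 kcal/mol apart, and so too close to call. The 3-methoxyphenyl member's barrier stands at 31.9 kcal/mol and the 4-(trifluoromethyl)phenyl member's at 33.2 kcal/mol at ωB97M-V/def2-TZVP; between the two lies a gap of 1.3 kcal/mol, the 3-methoxyphenyl member being the lower. The change from B3LYP-D3(BJ)/def2-SVP to ωB97M-V/def2-TZVP moves the 3-methoxyphenyl member's barrier by +7.9 kcal/mol and the 4-(trifluoromethyl)phenyl member's by +8.2 kcal/mol; the gap, the 4-(trifluoromethyl)phenyl member's barrier less the 3-methoxyphenyl member's, goes from +1.0 kcal/mol to +1.3 kcal/mol: a move of 0.3 kcal/mol. Over 90 counted pairs, made of 50 reactions of this class, barriers move by 8.2 kcal/mol in the median, gaps by 0.2 kcal/mol, each taken without its sign; in eight of ten pairs the gap moves by 0.3 kcal/mol at most; the order that is called at B3LYP-D3(BJ)/def2-SVP, in 16 pairs, stands at ωB97M-V/def2-TZVP in 16, is turned round in none and is too close to call in none; this pair is one of those counted. If a further pair of this class is in question, carry the gap over from B3LYP-D3(BJ)/def2-SVP to ωB97M-V/def2-TZVP unchanged and allow 0.3 kcal/mol, which covers eight cases of ten; a single barrier is another matter: its median move, 8.2 kcal/mol, is at least twice the gap's, 0.2 kcal/mol; these numbers leave aside how near either level comes to the truth. Worked on this pair: a move of 0.3 kcal/mol, within the allowance of 0.3 kcal/mol; the order of the two is too close to call at B3LYP-D3(BJ)/def2-SVP and called at ωB97M-V/def2-TZVP, with the 3-methoxyphenyl member the lower.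

How often such an estimate holds was counted on some computed cases of the class; for further cases it may hold less often.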